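`[CH:6]#[N+:3][O-:2].C[C:7](C(F)(F)F)=[O:5]`

What does the group on C6 do to the barrier and to the transition state of the ring-forming step between a carbon-nitrogen-oxygen partner and a trifluoromethyl ketone?

The single change is that group: hydrogen in `C#[N+][O-]`, vinyl in `C=CC#[N+][O-]`, with `CC(=O)C(F)(F)F` as the partner common to both. The hydrogen member runs as `[CH:6]#[N+:3][O-:2].C[C:7](C(F)(F)F)=[O:5]>>C[C@@:7]1(C(F)(F)F)[O:2][N:3]=[CH:6][O:5]1`. The group sits directly on a reacting atom, as C6 gains a bond: C6-O5 forms, and O2-C7 forms at the other end of the new ring. The carbonyl bond O5-C7 drops to a single bond, and N3-C6 drops from a triple to a double bond. The product `C[C@:7]1(C(F)(F)F)[O:5][CH:6]=[N:3][O:2]1` holds a five-membered ring of C6, N3, O2, C7 and O5, and the vinyl product `C=C[C:6]1=[N:3][O:2][C@:7](C)(C(F)(F)F)[O:5]1` has the same ring, with its carbon-carbon double bond still drawn on C6.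

Three questions are open. How high is the barrier in each member? How long is each new bond at each transition state? Where does each step end?

For the energies, unless something else is named, an energy here is an electronic energy at ωB97M-V/def2-TZVP on geometries from B3LYP-D3(BJ)/def2-SVP in the gas phase, and a barrier is counted from the separated molecules. In the calculation, going from the hydrogen member to the vinyl member lowers the barrier in electronic energy above the separated molecules at ωB97M-V/def2-TZVP//B3LYP-D3(BJ)/def2-SVP in the gas phase by 5.2 kcal/mol, from 12.4 kcal/mol to 7.2 kcal/mol.

Now the transition states, starting at the atom that carries the group. The bond at C6 comes out with C6-O5 at 1.97 Å at the transition state of the hydrogen member and C6-O5 at 2.00 Å at the transition state of the vinyl member. Then comes the bond at the other end of the forming ring. O2-C7 at the transition state of the vinyl member, 2.06 Å, is shorter than that bond at the transition state of the hydrogen member, 2.11 Å. Within each member, the optimised structures set the two distances against each other: C6-O5 at the transition state of the hydrogen member, 1.97 Å, is shorter than O2-C7, 2.11 Å, and O2-C7 at the transition state of the vinyl member, 2.06 Å, is longer than C6-O5, 2.00 Å.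

How far has each bond come by bond order? Here the bond orders are of Wiberg's kind, in the IAO basis, at B3LYP-D3(BJ)/def2-SVP. At the transition state of the hydrogen member, O2-C7 and C6-O5 are about equally far along. For the pair of members, the two members are about the same in the share of its change in bond order that C6-O5 has made and the share of its change in bond order that O2-C7 has made, all at the transition state. Along the path, the transition state is early in both members.

Where does the step end? The reaction energy in electronic energy between the separate, relaxed molecules of the two sides at ωB97M-V/def2-TZVP//B3LYP-D3(BJ)/def2-SVP in the gas phase for the hydrogen member, -41.4 kcal/mol, is higher than that for the vinyl member, -44.3 kcal/mol.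

A second pair of barriers remains. The barrier in electronic energy above the separated molecules at B3LYP-D3(BJ)/def2-SVP in the gas phase for the vinyl member, 5.2 kcal/mol, is lower than that for the hydrogen member, 10.3 kcal/mol.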